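Here are the bonds you have to account for, and the step that holds them: `C=C/[C:8](c1cccc(Cl)c1)=[CH:9]\[CH:1]=[CH:7]/[CH3:6]>>C=C[C@H:8](c1cccc(Cl)c1)/[CH:9]=[CH:1]\[CH:7]=[CH2:6]`. H6-C8 forms and H6-C6 breaks. What happens to the chain between those two carbons? Follow it atom by atom: C6, C7, C1, C9, C8. C6-C7 rises to a double bond, and C1-C9 rises to a double bond. C7-C1 drops to a single bond, and C9-C8 drops to a single bond.

Now look at the two ends of that chain. C6 starts as a methyl carbon carrying H6. C8 starts as a doubly bonded carbon carrying the chlorinated benzene ring and a vinyl group. Read the product side the same way: C8 holds the former H6, the ring, the vinyl group and the chain, four different groups on one carbon, and C6 is a methylene end. As drawn, from left to right, this step is a [1,5]-sigmatropic hydrogen shift.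

You have the structures and the bond changes, and you have no energy yet. How high is the saddle point between the two ends? From where do you count it? Does the number stay put when the method changes? Does it stay put when a continuum solvent surrounds the molecule?

Fix the convention: the level is ωB97M-V/def2-TZVP//B3LYP-D3(BJ)/def2-SVP in the gas phase and the energies are given in electronic energy, unless something else is named; a barrier is counted from the reactant at its lowest located minimum. For this step, the calculation arrives at a 42.4 kcal/mol barrier in electronic energy above the reactant at its lowest located minimum at ωB97M-V/def2-TZVP//B3LYP-D3(BJ)/def2-SVP in the gas phase.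

From where else can you count? The path leaving the saddle point ends in a minimum of its own on the reactant side. Taken from there, the climb comes out as a 38.6 kcal/mol barrier in electronic energy above the minimum at the reactant end of the path at ωB97M-V/def2-TZVP//B3LYP-D3(BJ)/def2-SVP in the gas phase.

Now change the method. On the geometries optimised at B3LYP-D3(BJ)/def2-SVP, the saddle point's and those of the minima on both sides, the barrier in electronic energy above the reactant at its lowest located minimum in the gas phase comes to 40.8 kcal/mol at B3LYP-D3(BJ)/def2-SVP, 42.4 kcal/mol at B3LYP-D3(BJ)/6-31G(d), 39.7 kcal/mol at PBE0-D3(BJ)/def2-TZVP, 42.8 kcal/mol at ωB97X-D/def2-TZVP and 42.4 kcal/mol at ωB97M-V/def2-TZVP. How does each of these stand against the level that produced the geometries? Set against B3LYP-D3(BJ)/def2-SVP, B3LYP-D3(BJ)/6-31G(d)//B3LYP-D3(BJ)/def2-SVP raises the barrier, counted from the reactant at its lowest located minimum, by 1.6 kcal/mol, both in electronic energy in the gas phase. Next in the series, set against B3LYP-D3(BJ)/def2-SVP, PBE0-D3(BJ)/def2-TZVP//B3LYP-D3(BJ)/def2-SVP lowers the barrier, counted from the reactant at its lowest located minimum, by 1.1 kcal/mol, both in electronic energy in the gas phase. Last of the three, set against B3LYP-D3(BJ)/def2-SVP, ωB97X-D/def2-TZVP//B3LYP-D3(BJ)/def2-SVP raises the barrier, counted from the reactant at its lowest located minimum, by 1.9 kcal/mol, both in electronic energy in the gas phase.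

What happens when a continuum surrounds the molecule? Going from the gas phase to a conductor-like polarizable continuum model of acetonitrile at B3LYP-D3(BJ)/def2-SVP, in electronic energy, moves the barrier, counted from the reactant at its lowest located minimum, by 0.5 kcal/mol, which counts as about the same, and going from the gas phase to the SMD (solvation model based on density) continuum model of acetonitrile at B3LYP-D3(BJ)/def2-SVP, in electronic energy, moves the barrier, counted from the reactant at its lowest located minimum, by 0.8 kcal/mol, which counts as about the same. The second solvent gets two treatments as well: going from the gas phase to a conductor-like polarizable continuum model of toluene at B3LYP-D3(BJ)/def2-SVP, in electronic energy, moves the barrier, counted from the reactant at its lowest located minimum, by 0.3 kcal/mol, which counts as about the same, and going from the gas phase to the SMD (solvation model based on density) continuum model of toluene at B3LYP-D3(BJ)/def2-SVP, in electronic energy, moves the barrier, counted from the reactant at its lowest located minimum, by 0.5 kcal/mol, which counts as about the same.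

Where does the step lead, then? The step ends with a reaction energy of 7.3 kcal/mol in electronic energy between the minima at the two ends of the path at B3LYP-D3(BJ)/def2-SVP in the gas phase. The path ends with a reaction energy of 4.7 kcal/mol in electronic energy between the minima at the two ends of the path at ωB97M-V/def2-TZVP//B3LYP-D3(BJ)/def2-SVP in the gas phase.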